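How high is the barrier for the step drawn here, and what must be read from the drawing before that figure means anything?

`c1ccc(-c2ccccc2[C:2](CC[C@H]2CCCNC2)=[O:1])cc1.[RuH2:4]<-1<-2(<-[C-]#[O+])<-[P](C(C)C)(C(C)C)CC[NH:3]1CC[P]2(C(C)C)C(C)C>>c1ccc(-c2ccccc2[C@@H:2](CC[C@H]2CCCNC2)[O-:1])cc1.[RuH+:4]<-1<-2(<-[P](CC[NH:3]2CC[P]1(C(C)C)C(C)C)(C(C)C)C(C)C)<-[C-]#[O+]`

The step is the shift of a hydride from a pincer complex of ruthenium to a carbonyl group, as far as the ion pair. An arrow in the drawing is a bond whose two electrons come from the ligand. The origin of both energies and geometries is OrbMol v2, a neural network potential.

Begin with the metal. The ligands on Ru4 at the start include carbon monoxide and an amine pincer with two diisopropylphosphino arms. Ru4 also carries a second hydride without a label, beside the named H4. The amine nitrogen of the pincer is N3, which is bonded to Ru4 and carries H3. In both forms of the drawing, the carbon monoxide, the phosphorus atoms and N3 all stay on Ru4.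

Turn next to the organic partner, a ketone. Its carbonyl carbon, C2, carries O1 and a biphenyl group, with the second phenyl ring ortho to the carbonyl on the first. C2 also carries a chain ending in a piperidine ring, whose nitrogen holds its own hydrogen and stands apart from the named atoms. By the drawing, C2-H4 forms, and Ru4-H4 breaks. The two drawn molecules make up one complex at the start. The end form puts a negative charge on O1 and a positive charge on Ru4, and C2 is drawn there as a stereocentre.

The drawing leaves three questions open. How far has H4 travelled at the transition state? Does O1 already reach H3 by then? Does H4 part from Ru4 entirely at the end? No bond lengths are given for the start and the end, as too few were checked.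

At the transition state C2-H4 measures 1.62 Å, and at the transition state Ru4-H4 stands at 1.78 Å. The angle Ru4-H4-C2 measures 139° at the transition state. At the saddle point O1···H3 comes to 1.80 Å, and at the saddle point N3-H3 comes to 1.03 Å. The angle N3-H3-O1 measures 153° at the transition state. O1-C2 stands at 1.25 Å in the transition state. At the transition state Ru4-N3 measures 2.18 Å. The step ends at an ion pair, in which O1 is held by H3 on N3. At the end H4 still bridges to Ru4, a contact that is not drawn.

OrbMol v2 imitates ωB97M-V/def2-TZVPD, and a small network taught at that level on like steps corrected the electronic energies. Zero-point energy is not part of the electronic energies, and a hydrogen moves in this step. The zero is the starting form, with gas-phase electronic energy. The step takes a climb of 9.2 kcal/mol to the saddle point. The start is one located arrangement of the partners, in one conformer, which need not be the lowest. The second minimum sits 5.8 kcal/mol above the first, and the profile carries a return barrier of 3.4 kcal/mol.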